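What has to be known before a barrier means anything? Start with the drawing, and with what sits on or next to the reacting atoms. The step as drawn is `C=C/[C:2](CO)=[CH:4]\[CH:5]=[CH:1]/[CH3:7]>>C=C[C@H:2](CO)/[CH:4]=[CH:5]\[CH:1]=[CH2:7]`. C7 is a methyl carbon at one end of the chain, bonded to C1, and it carries H7. C2 stands at the other end of the stretch C2, C4, C5, C1, C7; it bears a vinyl group and a hydroxymethyl group, and it is double-bonded to C4. C5 is double-bonded to C1, and C4 and C5 are joined by a single bond.

The step drawn here, read from left to right, is a [1,5]-sigmatropic hydrogen shift.

What must change between the two sides? The H7-C7 bond breaks and the H7-C2 bond forms. C7-C1 rises to a double bond, C5-C4 rises to a double bond, C1-C5 drops to a single bond and C4-C2 drops to a single bond.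

Next a sceptic asks where any energy comes from. The saddle point and the minima on both sides were optimised at B3LYP-D3(BJ)/def2-SVP in the gas phase, and every other level here is a single point on those geometries. Two questions stay open. How high is the barrier at the level of the geometry, and what is the reaction energy there? And what does each other level give for the two quantities?

Energies are given in electronic energy at B3LYP-D3(BJ)/def2-SVP in the gas phase and a barrier is counted from the reactant at its lowest located minimum, unless something else is named. For the step above, the calculation arrives at a 42.3 kcal/mol barrier at B3LYP-D3(BJ)/def2-SVP in the gas phase, in electronic energy, above the reactant at its lowest located minimum. Beside it stands a reaction energy of 7.9 kcal/mol at B3LYP-D3(BJ)/def2-SVP in the gas phase, in electronic energy, between the reactant and the product, each at its lowest located minimum.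

Take the basis set next. B3LYP-D3(BJ)/6-31G(d) keeps the functional of the geometry's level and carries another basis set. What does it give for this saddle point? On those geometries the answer is a 43.6 kcal/mol barrier at B3LYP-D3(BJ)/6-31G(d)//B3LYP-D3(BJ)/def2-SVP in the gas phase, in electronic energy, above the reactant at its lowest located minimum. For the two minima there is a reaction energy of 8.0 kcal/mol at B3LYP-D3(BJ)/6-31G(d)//B3LYP-D3(BJ)/def2-SVP in the gas phase, in electronic energy, between the reactant and the product, each at its lowest located minimum. In electronic energy in the gas phase, the change from B3LYP-D3(BJ)/def2-SVP to B3LYP-D3(BJ)/6-31G(d)//B3LYP-D3(BJ)/def2-SVP raises the barrier, counted from the reactant at its lowest located minimum, by 1.3 kcal/mol.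

Now another functional on the basis set of the geometry's level. What does PBE0-D3(BJ)/def2-SVP say? Its answer is a 40.6 kcal/mol barrier at PBE0-D3(BJ)/def2-SVP//B3LYP-D3(BJ)/def2-SVP in the gas phase, in electronic energy, above the reactant at its lowest located minimum, and for the two minima it has a reaction energy of 8.2 kcal/mol at PBE0-D3(BJ)/def2-SVP//B3LYP-D3(BJ)/def2-SVP in the gas phase, in electronic energy, between the reactant and the product, each at its lowest located minimum. In electronic energy in the gas phase, the change from B3LYP-D3(BJ)/def2-SVP to PBE0-D3(BJ)/def2-SVP//B3LYP-D3(BJ)/def2-SVP lowers the barrier, counted from the reactant at its lowest located minimum, by 1.7 kcal/mol.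

And ωB97X-D/def2-SVP? On the same geometries it comes to a 43.0 kcal/mol barrier at ωB97X-D/def2-SVP//B3LYP-D3(BJ)/def2-SVP in the gas phase, in electronic energy, above the reactant at its lowest located minimum. The two minima stand apart by a reaction energy of 6.3 kcal/mol at ωB97X-D/def2-SVP//B3LYP-D3(BJ)/def2-SVP in the gas phase, in electronic energy, between the reactant and the product, each at its lowest located minimum. In electronic energy in the gas phase, the change from B3LYP-D3(BJ)/def2-SVP to ωB97X-D/def2-SVP//B3LYP-D3(BJ)/def2-SVP moves the barrier, counted from the reactant at its lowest located minimum, by 0.7 kcal/mol: the two values count as about the same.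

One level remains, and it differs from the geometry's level in functional and in basis set alike. How high is the barrier there? The calculation has a 43.2 kcal/mol barrier at M06-2X/6-311+G(d,p)//B3LYP-D3(BJ)/def2-SVP in the gas phase, in electronic energy, above the reactant at its lowest located minimum. For the two minima it has a reaction energy of 4.5 kcal/mol at M06-2X/6-311+G(d,p)//B3LYP-D3(BJ)/def2-SVP in the gas phase, in electronic energy, between the reactant and the product, each at its lowest located minimum. In electronic energy in the gas phase, the change from B3LYP-D3(BJ)/def2-SVP to M06-2X/6-311+G(d,p)//B3LYP-D3(BJ)/def2-SVP moves the barrier, counted from the reactant at its lowest located minimum, by 0.9 kcal/mol: the two values count as about the same.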